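Reading the groups off `COC(=O)[C@:8]12C[C@@H]([Se]C)[C@H:6]([CH:1]=[CH:7]1)[O:5][C:3]2=O>>COC(=O)[C:8]1=[CH:7][CH:1]=[CH:6][C@H]([Se]C)C1.O=[C:3]=[O:5]`: C8 is a quaternary carbon, and it carries the methyl ester, a ring methylene, the alkene carbon C7 and the carbonyl carbon C3. C6 carries one hydrogen, the ring oxygen O5, the alkene carbon C1 and, as its fourth neighbour, the ring carbon that bears the methylselanyl group. That selenium group stands on neither C8 nor C6. The carbon bearing it is bonded to C6 on one side and to the methylene on the other, and that methylene is bonded to C8. C1 and C7 each carry one hydrogen beyond their ring bonds. C3 carries its carbonyl oxygen and is linked through O5 to C6.

As drawn, from left to right, this step is a retro-Diels-Alder loss of carbon dioxide from the bicyclic adduct of a 2-pyrone and an alkene.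

The reactant has two bridgehead carbons joined by three bridges of two atoms each: an alkene bridge, a lactone bridge and a saturated bridge with the selenium group on it. C8 and C6 are the bridgeheads, and C1 and C7 make up the alkene bridge. The lactone bridge is the one that leaves. C8-C3 breaks and C6-O5 breaks, and these are the two bonds the drawing has breaking: one carbon-carbon bond, with the ester on its C8 end, and one carbon-oxygen bond, with a hydrogen on its C6 end. No atoms that were apart in the reactant end up bonded to each other. C3, O5 and the carbonyl oxygen on C3 go off as carbon dioxide, and in that molecule O5-C3 rises to a double bond.

What stays behind is a carbocycle of six atoms, a cyclohexadiene. In it C8-C7 rises to a double bond, C1-C6 rises to a double bond, and C7-C1 drops to a single bond. The ester stays on C8, which is now an alkene carbon. C6 keeps its hydrogen and is an alkene carbon as well. The methylene and the carbon with the selenium group stay saturated, and that carbon remains a stereocentre in the product.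

Counted from the minimum at the reactant end of the path, the energies are electronic, at B3LYP-D3(BJ)/def2-SVP in the gas phase; how far a bond has come is measured by the share made of its change in Wiberg bond order from end to end of the path. The step has a barrier of 28.7 kcal/mol and a reaction energy of -19.9 kcal/mol. The saddle point has C8-C3 at 1.83 Å (bond order 0.55) and C6-O5 at 2.13 Å (bond order 0.29). The 246 steps of its class, computed alike, have a median of 54% for how far the two breaking bonds have come at the saddle point, and eight of ten lie between 53% and 55%; here it is 54% on the mean: this step lies at that median. Halved at the median of their reaction energies, -9.5 kcal/mol, these steps show a median of 54% at the saddle points of the more downhill half and of 54% in the other half: within a point of each other: in this class the two halves do not part; this step is of the more downhill half. Beside two other classes computed alike, from the most downhill on, each with its median reaction energy and the median of how far the bonds have come at its saddle points: 86 steps of the kind a gas-phase insertion of a singlet carbene into the O-H bond of a single alcohol molecule: -65.5 kcal/mol, 48%; this step's own class, 246 steps: -9.5 kcal/mol, 54%; 70 steps of the kind a sulfoxide syn elimination: +1.4 kcal/mol, 50%. Over the steps of this step's class the bond in C8-C3's place is the further along at the saddle point in 0 of every 100, the one in C6-O5's place in 100; in 0 the two are level or no call can be made; in this step C6-O5 is the further along. In this step's class the bonds have come within one point of the class's median in eight of ten or more of the steps: so much to allow for on a next step of the class. On the same geometries the more reliable ωB97M-V/def2-TZVP gives this step a barrier of 36.2 kcal/mol and a reaction energy of -14.5 kcal/mol. At ωB97M-V/def2-TZVP the median reaction energy for the sulfoxide syn elimination would be about +10 kcal/mol in place of +1.4 kcal/mol.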